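On seeing `C[CH:3]=[O:2]` beside `[H]/N=[CH:8]\[C:9](N)=O`, the forecaster pictured a ring of four reacting atoms in which a sigma bond and a pi bond would have to be reorganised. The forecaster thought that orbital overlap in such a ring would be poor. It reasoned that the amide group and the imine nitrogen would give only limited help. On those reasons the forecaster expected a large barrier for an uncatalysed reorganisation of this type.

What do the drawn structures themselves say? In the reactants C3 and O2 share a double bond, and C8 is bonded to C9. In the product `[H]/N=[CH:8]\[O:2][CH:3](C)[C:9](N)=O` the bond C3-C9 is a new bond, O2-C8 is a new bond, and C9-C8 is lost. C3-O2 drops to a single bond. The reacting atoms are C3, O2, C8 and C9.

How did the forecaster reason about the look of the saddle point? The forecaster argued that each new bond goes to a partner that would be giving up a bond in the same ring. From this it expected a central transition state. The forecaster also reasoned that oxygen would attack the more cationic centre, so that the forming carbon-carbon contact should be the longer of the two new ones.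

Before any number can be weighed, one has to know where it comes from.

Bond orders (Wiberg, IAO basis) and IAO charges are ours, at B3LYP-D3(BJ)/def2-SVP on the geometries of the RGD1 data set. The saddle point and the energies are that set's own: electronic energies at B3LYP-D3/TZVP in the gas phase, each side as the set optimised it, each molecule on its own. The set assigned the saddle point to this reaction with a trained classifier, and it reports no path followed from it at a DFT level.

Which distance is to be asked about at the outset of the geometry? Take the carbon-carbon contact: the optimised saddle point has C3-C9 measuring 2.08 Å at the transition state. On this distance, the forecast of 2.05 Å for C3-C9 is 0.03 Å shorter than the calculated value and counts as a hit. What of the oxygen's contact to the imine carbon? The same structure shows O2-C8 measuring 1.89 Å. The forecast of 1.85 Å for O2-C8 is 0.04 Å shorter than the calculated value and counts as a hit. The bond that is given up also needs a figure, and the geometry has C9-C8 measuring 2.11 Å.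

Lengths alone do not say how much bonding there is, so what do the bond orders add? For the two new bonds, the bond order of C3-C9 at the transition state, 0.36, and that of O2-C8, 0.37, are about the same. The breaking bond shows a C9-C8 bond order of 0.30 at the transition state, and the carbonyl retains a C3-O2 bond order of 1.33.

How far has each bond come between its reactant and product values? As shares of the change: C3-C9 stands at 39% of its change in bond order at the transition state, and O2-C8 stands at 35% of its change in bond order. For the bond that breaks, C9-C8 stands at 68% of its change in bond order. Set against each other, at the transition state, C3-C9 is less advanced than C9-C8, and at the transition state, C9-C8 is further along than O2-C8. What does this amount to for the ring as a whole? On average the three forming and breaking bonds stand at 48% of their change in bond order at the transition state. Where the saddle point stands between the two sides is thereby addressed: the blind forecast that the transition state would be central holds: this is a central transition state.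

Only now the energies. How do the two sides compare? The calculation gives a reaction energy of -15.4 kcal/mol. How high is the way back? The product faces an 88.0 kcal/mol reverse barrier above the product. And how high is the forward climb? The data set's energies yield a barrier above the separate reactants that comes to 72.6 kcal/mol. Regarding that height, the blind forecast of 48.0 kcal/mol for the barrier lies 24.6 kcal/mol under the calculated value.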